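Groups first, on the structures as drawn: `C[S@@:3]([CH2:4][C:6](c1cccc(F)c1)=[CH2:7])=[O:1]>>C[S:3][O:1][CH2:7][C:6](c1cccc(F)c1)=[CH2:4]`. The step drawn here, read from left to right, is a [2,3]-sigmatropic rearrangement of an allylic sulfoxide or selenoxide (the Mislow-Evans type).

In the reactant, sulfur S3 carries three groups: a methyl group, the doubly bonded oxygen O1 and the methylene carbon C4. The configuration at S3 is drawn as a defined one. C4 bears two hydrogens and links S3 to C6. C6 is an alkene carbon and carries an aromatic ring, a phenyl group with a fluorine meta to the ring carbon bonded to C6. The other alkene carbon, C7, is a terminal methylene with two hydrogens. Read along the chain, the atoms run O1, S3, C4, C6, C7, with O1 and C7 at its two ends. Neither side of the reaction is drawn with a formal charge.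

Five bonds change among these atoms. The new bond C7-O1 forms, and C4-S3 breaks. C6-C4 rises to a double bond, while C7-C6 drops to a single bond. S3-O1 also drops to a single bond. At the saddle point, the reacting atoms O1, S3, C4, C6 and C7 form a ring of five atoms. The methyl group stays on S3 and the fluorinated ring stays on C6 on both sides of the arrow.

The product is a sulfenate ester. Its new link is the carbon-oxygen bond from O1 to C7, and its alkene now ends in C4. S3 now bears two groups, the methyl group and O1, and is drawn with no configuration.

Both barriers are electronic energies in the gas phase, counted from the reactant at its lowest located minimum, on geometries from B3LYP-D3(BJ)/def2-SVP. At B3LYP-D3(BJ)/def2-SVP this step's barrier is 12.2 kcal/mol, at B3LYP-D3(BJ)/def2-TZVP 19.1 kcal/mol: a move by +6.9 kcal/mol. Its class, 63 steps computed alike, has a median of +5.6 kcal/mol for that change, with eight of ten from +2.4 kcal/mol to +6.9 kcal/mol: this step lies at the upper edge of that span. The barrier at B3LYP-D3(BJ)/def2-SVP with the class's median added came within 3.2 kcal/mol of the barrier at B3LYP-D3(BJ)/def2-TZVP in eight of ten or more of these steps: allow for as much on a next step of the class. For this step too the sum came within the allowance: 17.8 kcal/mol, 1.3 kcal/mol from its barrier at B3LYP-D3(BJ)/def2-TZVP; taken as it is, the barrier at B3LYP-D3(BJ)/def2-SVP misses that at B3LYP-D3(BJ)/def2-TZVP by 6.9 kcal/mol; this step is one of the 63 steps counted.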